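In `c1cc([N+:5]([BH3-:6])=[CH2:9])co1>>c1cc([N:5]([BH2:6])[CH3:9])co1`, the reacting atoms B6 and C9 both sit on N5, and N5 also bears a furan ring through a ring carbon one atom removed from the ring oxygen. As drawn, from left to right, this step is a hydride shift from boron to carbon in the Lewis adduct of a borane and an imine. The step starts from the Lewis adduct of the borane and the imine, and the B-N bond stays; the saddle point and the path are computed here for that adduct alone, in the gas phase. The reactant `[BH3-:6][N+:5](=[CH2:9])c1ccoc1` is an overall neutral molecule drawn with formal charges: plus on N5, minus on B6. Four-coordinate B6 carries three hydrogens, H6 among them, and C9 is a methylene end joined to N5 by a double bond. The product `[BH2:6][N:5]([CH3:9])c1ccoc1` is drawn with no formal charges: N5 is an amine nitrogen carrying a methyl group and a three-coordinate boron. One bond is new on the product side: H6-C9, which turns the methylene end into that methyl group. One bond is gone: B6-H6, which leaves B6 with two hydrogens. C9-N5 drops to a single bond. Both reaction energies are differences between the reactant and the product, each at its lowest located minimum, product side less reactant side; throughout this class one molecule becomes another; a single level serves throughout, B3LYP-D3(BJ)/def2-SVP in the gas phase, for geometries and harmonic frequencies too. This step has an electronic reaction energy of -32.2 kcal/mol; with zero-point energy it stands at -30.0 kcal/mol: a correction of +2.2 kcal/mol. Every vibration keeps some energy even at absolute zero, its zero-point energy; no molecule is gained or lost here, so the correction reflects stiffer or softer vibrations, not more or fewer of them. Over 14,077 computed steps of every class in which one molecule becomes another (up to 26 non-hydrogen atoms), the middle one of the corrections is 0.0 kcal/mol; four in five stay between -0.9 kcal/mol and +1.8 kcal/mol; a step of an unknown class can go by its electronic reaction energy alone, give or take 1.8 kcal/mol. Among 90 counted steps of this class the median correction is +1.8 kcal/mol; +1.1 kcal/mol to +2.8 kcal/mol holds four in five; this step's own correction lies inside that range. The reaction energy with zero-point energy of a further step of this class is estimated by its electronic reaction energy plus 1.8 kcal/mol, the margin being 1.0 kcal/mol (how far that range reaches from its median); the margins told here describe the correction's spread, not the reaction energy's accuracy. This step by the coarser rule: -32.2 kcal/mol unchanged, against -30.0 kcal/mol from the calculation, a gap of 2.2 kcal/mol, outside that rule's margin of 1.8 kcal/mol. The class's rule yields -32.2 kcal/mol plus 1.8 kcal/mol, that is -30.4 kcal/mol, and leaves 0.4 kcal/mol to the computed -30.0 kcal/mol: inside the class's margin of 1.0 kcal/mol; here the class's rule comes nearer.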